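Start with the drawing: `CO[c:4]1[cH:6][cH:7]o[cH:8]1.Fc1ccc(C[CH:5]=[O:1])cc1>>CO[C:4]1=[CH:6][C@H:7]2O[C@@H:8]1[O:1][C@H:5]2Cc1ccc(F)cc1`. The methoxy group sits on C4 of the furan, and C4 is bonded to C6 and C8. C7 and C8 both flank the ring oxygen, and each carries a hydrogen. On the other partner, the aldehyde carbon C5 carries a hydrogen and a methylene, and that methylene leads to the fluorophenyl ring. Two bonds form, C7-C5 and C8-O1. C5-O1 drops to a single bond and C6-C4 rises to a double bond. In the product the old furan oxygen bridges C7 and C8, and the enol ether runs from C4 to C6. At the transition state the reacting atoms form a ring of six atoms, and the arrangement is endo.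

The step drawn here, read from left to right, is a hetero-Diels-Alder reaction of a diene with a heterodienophile.

The forecaster reasoned that the methoxy group would make the furan a keener partner for the aldehyde carbon. It reasoned that a furan should be a reluctant diene and that an aldehyde should be a poor partner without a Lewis acid. The forecaster judged that the methoxy help would leave a real climb in place. For the overall balance, the forecaster reasoned that two sigma bonds replacing two pi bonds should pay. It thought that losing the furan ring system and building the bicyclic frame would eat into that gain. It still expected the balance to land below the separated molecules.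

The setting, unless another is named: electronic energy, ωB97M-V/def2-TZVP//B3LYP-D3(BJ)/def2-SVP, the gas phase, with a barrier measured from the separated molecules.

The calculation arrives at a 23.3 kcal/mol barrier at ωB97M-V/def2-TZVP//B3LYP-D3(BJ)/def2-SVP in the gas phase, in electronic energy, above the separated molecules. The blind forecast of 25.0 kcal/mol for the barrier in electronic energy above the separated molecules at ωB97M-V/def2-TZVP//B3LYP-D3(BJ)/def2-SVP in the gas phase lies 1.7 kcal/mol over the calculated value and counts as a hit.

Now for the other kinds of energy at this same saddle point. With zero-point energy included, the climb comes out as a 25.2 kcal/mol barrier at ωB97M-V/def2-TZVP//B3LYP-D3(BJ)/def2-SVP in the gas phase, in electronic energy with zero-point energy, above the separated molecules. Enthalpy gives a 24.3 kcal/mol barrier at ωB97M-V/def2-TZVP//B3LYP-D3(BJ)/def2-SVP in the gas phase, in enthalpy, above the separated molecules.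

Next comes the quantity that a rate equation takes, the heat of activation minus temperature times the entropy of activation.

The harmonic treatment brings a 39.6 kcal/mol barrier at ωB97M-V/def2-TZVP//B3LYP-D3(BJ)/def2-SVP in the gas phase, in free energy (harmonic, 1 atm), above the separated molecules. Treating the low modes after Grimme leads to a 40.1 kcal/mol barrier at ωB97M-V/def2-TZVP//B3LYP-D3(BJ)/def2-SVP in the gas phase, in free energy (low modes after Grimme, 1 atm), above the separated molecules. A change of standard state turns that into a 38.2 kcal/mol barrier at ωB97M-V/def2-TZVP//B3LYP-D3(BJ)/def2-SVP in the gas phase, in free energy (low modes after Grimme, 1 M), above the separated molecules. The harmonic counterpart is a 37.7 kcal/mol barrier at ωB97M-V/def2-TZVP//B3LYP-D3(BJ)/def2-SVP in the gas phase, in free energy (harmonic, 1 M), above the separated molecules.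

From where is the climb counted? The two partners can also start from the complex they form. That zero gives a 29.5 kcal/mol barrier at ωB97M-V/def2-TZVP//B3LYP-D3(BJ)/def2-SVP in the gas phase, in electronic energy, above the complex of the two partners. On the free-energy side, the same zero gives a 33.0 kcal/mol barrier at ωB97M-V/def2-TZVP//B3LYP-D3(BJ)/def2-SVP in the gas phase, in free energy (low modes after Grimme, 1 atm), above the complex of the two partners.

Now to where the step leads. The step ends on a 6.1 kcal/mol reaction energy at ωB97M-V/def2-TZVP//B3LYP-D3(BJ)/def2-SVP in the gas phase, in electronic energy, between the minima at the two ends of the path. The same path has an 11.5 kcal/mol reaction energy at B3LYP-D3(BJ)/def2-SVP in the gas phase, in electronic energy, between the minima at the two ends of the path. The balance comes to a -5.1 kcal/mol reaction energy at ωB97M-V/def2-TZVP//B3LYP-D3(BJ)/def2-SVP in the gas phase, in electronic energy, between the separate, relaxed molecules of the two sides. The blind forecast of -9.0 kcal/mol for the reaction energy in electronic energy between the separate, relaxed molecules of the two sides at ωB97M-V/def2-TZVP//B3LYP-D3(BJ)/def2-SVP in the gas phase lies 3.9 kcal/mol under the calculated value.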